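How high a barrier guards this one step? The drawn structures come first: `CCOc1ccc(-c2c([nH]cc(c2)NC(c2c(OC[CH:7]=[CH2:4])[c:3]cc(OC)c2)=O)=O)cc1>>c1(ccc(OCC)cc1)-c1c([nH]cc(c1)NC(=O)c1cc(c[c:3]2[C@@H:7]([CH2:4])COc21)OC)=O`. The drawing shows a closure of a five-membered ring by an aryl radical onto an allyl group.

What do the structures themselves demand? On the left, C3 is the ring carbon that carries the radical, and it stands next to the ring carbon bearing the ether oxygen. C7 is the inner carbon of the allyl double bond, and C4 is its methylene end. The amide carbonyl sits on the other side of the oxygen-bearing carbon, and a methoxy group sits on the same ring. One bond is new: C7-C3 forms. No bond breaks as drawn, and C4-C7 turns into a single bond. On the right, the radical is drawn on C4, a methylene carbon outside the new ring.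

What has to be known next? How close do C7 and C3 stand at the saddle point, and what has become of the C4-C7 length there? The calculated structure has C7-C3 of length 2.35 Å at the saddle and a C4-C7 distance of 1.34 Å in the transition structure.

What can those lengths be measured against? The reactant side offers a C4-C7 distance of 1.32 Å at the reactant end of the path. The product side offers a C7-C3 distance of 1.52 Å at the path's product end and a C4-C7 distance of 1.48 Å at the product end of the path.

What does the step cost? For the energies, gas-phase free energy (low modes after Grimme, 298 K, 1 atm) is meant, measured from the starting minimum. OrbMol v2 (a neural network potential) gave both geometries and energies. Closing the ring meets a 2.2 kcal/mol barrier. One initial conformer underlies the barrier.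

Where does the step finish? The closure comes with a reaction energy that comes to -35.4 kcal/mol between the two end minima. The potential was trained to match ωB97M-V in def2-TZVPD.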